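In `COC(=O)[C@@:4]12[C@@H](C)[C@H](CO)[C@@H:6]([CH:7]=[CH:1]1)[O:8][C:5]2=O>>COC(=O)[C:4]1=[CH:1][CH:7]=[CH:6][C@@H](CO)[C@@H]1C.O=[C:5]=[O:8]`, the bonds to be broken are C4-C5 and C6-O8, and the bonds to be made are double bonds: C4-C1, C7-C6 and O8-C5 each rise to a double bond, while C1-C7 drops to a single bond. The reactant is one neutral molecule built on a carbon ring of six atoms: C4, C1, C7, C6 and two further carbons, with a double bond joining C1 and C7. C4 and C6 are also linked across that ring through C5 and O8: C5 is bonded to C4, carries a carbonyl oxygen and is bonded to O8, and O8 is bonded to C6. C4 bears a methyl ester group and has no hydrogen. It is also bonded to a ring carbon that bears a methyl group. The other ring neighbour of C6 is next to that carbon and bears a hydroxymethyl group. C1, C7 and C6 each bear one hydrogen. The products are carbon dioxide, which holds C5 and O8, and a cyclohexadiene, in whose ring C4 and C6 now have three neighbours each.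

This reaction's class has a card (the numbers of one class's reactions, counted together), which rests on 42 reactions of our own computing; each is, as drawn, a retro-Diels-Alder loss of carbon dioxide from the bicyclic adduct of a 2-pyrone and an alkene; without exception they start from the adduct of a 2-pyrone and an (E)-1,2-disubstituted alkene. Energies are electronic energies at ωB97M-V/def2-TZVP//B3LYP-D3(BJ)/def2-SVP in the gas phase; a barrier counts from the minimum at the reactant end of the path. The card's barriers have a median of 38.3 kcal/mol; eight of ten lie between 35.5 kcal/mol and 39.2 kcal/mol. The card's test on itself: each member is left out in turn and given the median of the others; the mean absolute error is 1.2 kcal/mol, and 76% of the estimates lie within two kcal/mol. The other members' median gives this reaction 38.3 kcal/mol. This reaction's barrier from the calculation itself is 36.2 kcal/mol. The range of eight in ten of the card's barriers has this one inside it. Estimate and calculation lie 2.1 kcal/mol apart, the estimate too high; on the mean the card errs by 1.2 kcal/mol, so this miss is the larger. At the saddle point, the card has C4-C5 between 1.77 Å and 1.89 Å in eight of ten reactions and estimates 1.79 Å; calculated: 1.81 Å; the card has C6-O8 between 2.08 Å and 2.22 Å in eight of ten reactions and estimates 2.18 Å; calculated: 2.21 Å.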